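Study notes, one step, straight from the drawing: `CC(=O)OC[N+:1]([BH-:6](C)C)=[C:9](C)C>>CC(=O)OC[N:1]([B:6](C)C)[CH:9](C)C`. On the left, N1 carries a methylene carbon whose oxygen belongs to an acetate ester group, C9 carries two methyl groups and no hydrogen, and B6 carries two methyl groups and H6. The step drawn here, read from left to right, is a hydride shift from boron to carbon in the Lewis adduct of a borane and an imine. The step starts from the Lewis adduct of the borane and the imine, and the B-N bond stays; the saddle point and the path are computed here for that adduct alone, in the gas phase.

The left-hand species is a single molecule: N1 is joined to B6 and the methylene carbon by single bonds and to C9 by a double bond, with the formal plus charge on N1 and the formal minus charge on B6. The right-hand species is a neutral isomer with no formal charges. B6 there has three bonds, to N1 and its two methyl carbons, and holds no hydrogen. C9 there has four single bonds, to N1, the former H6 and its two methyl carbons; the group it forms on N1 is an isopropyl group. H6-C9 is the new bond on the product side, and B6-H6 is gone: H6 passes from B6 to C9. C9-N1 drops to a single bond.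

Only the level of the energy changes: the geometries are those of B3LYP-D3(BJ)/def2-SVP; by reaction energy is meant the difference between the reactant and the product, each at its lowest located minimum; electronic energies in the gas phase are used throughout. For this step the calculation gives a reaction energy of -32.4 kcal/mol at B3LYP-D3(BJ)/def2-SVP and of -31.7 kcal/mol at B3LYP-D3(BJ)/def2-TZVP: a shift of +0.7 kcal/mol. In this class, with 90 steps counted, shifts run from +0.9 kcal/mol to +1.6 kcal/mol in eight cases of ten, with a median of +1.3 kcal/mol; this step is among those counted and lies under that span. For a further step of this class, the class's rule gives its reaction energy at B3LYP-D3(BJ)/def2-TZVP as the one at B3LYP-D3(BJ)/def2-SVP plus 1.3 kcal/mol, give or take 0.4 kcal/mol (how far the span above reaches from its median); that margin is on the change of level alone. This step by the rule: -32.4 kcal/mol plus 1.3 kcal/mol comes to -31.1 kcal/mol, where B3LYP-D3(BJ)/def2-TZVP gives -31.7 kcal/mol, a gap of 0.6 kcal/mol, outside the margin.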